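The forecaster saw the drawn structures and the bonds that change, and it saw no number from any calculation. The step in front of it was `c1c(Cl)ccc(C[N:6](CCC[CH2:1][Br:9])[C@@H](CC)C[C@@H](C(N2CCCCC2)=O)N)c1>>C1[CH2:1][N+:6](Cc2ccc(cc2)Cl)(CC1)[C@H](C[C@H](N)C(N1CCCCC1)=O)CC.[Br-:9]`. The change drawn is a displacement of bromide by an amine of the same chain, which closes a ring.

In the reactant, N6 is a neutral tertiary amine nitrogen with three groups on it: a chlorobenzyl group, a branched alkyl group with an amino group and an amide further out, and a four-carbon chain whose terminal carbon C1 carries Br9. N6-C1 forms and C1-Br9 breaks. The new ring in the product holds five atoms, one nitrogen and four carbons. In the product, N6 carries a formal positive charge and bromide stands apart as an anion.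

The forecaster reasoned that one neutral molecule becoming an ion pair would mean strong charge separation at the transition state. It expected a fairly late transition state, with nothing around the molecule to ease that charge. It thought the ring closure would freeze few rotors, so that the free energy barrier should sit close to the electronic one. The forecaster expected the two large groups on nitrogen to add some cost as the fourth bond forms. It pictured the amino group reaching toward the departing bromide and the amide carbonyl lying near the developing positive nitrogen. Such folding should bring the barrier down noticeably. The forecaster weighed these points and named one figure for the barrier. It expected the carbon-bromine bond to be strongly stretched, since bromide would have to take up nearly a full charge. It expected N6-C1 to be fairly short at the saddle point, given the short tether and the late character.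

Now the calculation. The origin of both geometries and energies is OrbMol v2 (a neural network potential). For all that comes next, gas-phase free energy (1 atm, 298 K, low modes treated after Grimme) is meant, measured from the path's first minimum, unless said otherwise.

The step as drawn carries a 5.6 kcal/mol reaction energy, from one end of the path to the other, the products staying together as an ion pair. The climb comes out as a 27.8 kcal/mol barrier. The blind guess of 24.0 kcal/mol for the barrier proved 3.8 kcal/mol too low. The path was followed from a single starting conformer.

Next come the two bonds. The bond orders are of Wiberg's kind, taken from GFN2-xTB. The saddle point has a C1-Br9 bond order of 0.56 in the transition state and an N6-C1 bond order of 0.32.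

In the reactant, the calculation returns a C1-Br9 distance of 1.95 Å at the reactant end. The saddle point shows C1-Br9 at 2.49 Å at the transition state. The forecast of 2.50 Å for C1-Br9 was 0.01 Å too long.

The new ring bond in the product has an N6-C1 separation of 1.53 Å at the end of the path. The computed saddle point shows N6-C1 at 2.04 Å in the transition state. The guess of 2.05 Å for N6-C1 ended up 0.01 Å too long. The potential was built to copy ωB97M-V/def2-TZVPD. The reaction energy is uphill only because nothing solvates the ions in the gas phase: in a polar solvent such a ring closure runs downhill, to the ammonium salt.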